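Which bonds does the step below make and break, and what does it come to between its two sides? The step as drawn is `C/[N:4]=[C:6](\C)[O:2][C:3](=O)CC#N>>C[N:4]([C:6](C)=[O:2])[C:3](=O)CC#N`. As drawn, from left to right, this step is a Mumm rearrangement.

On the left, N4 carries a methyl group and stands in a double bond to C6, and C6 carries a methyl group and O2. O2 links C6 to C3, the carbonyl carbon of a cyanoacetyl group: C3 has its own carbonyl oxygen and a methylene group, and that methylene group carries the cyano group. The reactant is one open-chain molecule in which O2 joins two carbons and N4 is bonded to two carbons. The product is one open-chain molecule as well, and in it N4 is bonded to three carbons: those of its methyl group, of an acetyl group built on C6 and of the cyanoacetyl group built on C3. N4-C3 is the new bond on the product side, and O2-C3 breaks. C6-O2 rises to a double bond, which makes O2 the carbonyl oxygen of the acetyl group. C6-N4 drops to a single bond. On the right N4 bears two carbonyl groups, with C6 and C3 as their carbons.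

The geometries, the harmonic frequencies and the energies all come from one level, B3LYP-D3(BJ)/def2-SVP in the gas phase; the class is one in which one molecule becomes another; both reaction energies are taken between the reactant and the product, each at its lowest located minimum, the reactant side's energy being taken off the product side's; each species counts as an ideal gas at 1 atm, 298.15 K. The correction of this step is +1.4 kcal/mol: its reaction energy is -18.4 kcal/mol in electronic energy and -17.0 kcal/mol in free energy. The number of molecules stays the same, so translation and nearly all rotation carry over: the entropy term alone comes to +0.7 kcal/mol; the rest of the correction, +0.7 kcal/mol, is zero-point energy and thermal enthalpy. Whatever the class, over 14,077 computed steps in which one molecule becomes another, the largest with 26 non-hydrogen atoms, around a median of 0.0 kcal/mol, four in five of the corrections lie from -1.7 kcal/mol to +2.8 kcal/mol; without a class to go by, the estimate is the electronic reaction energy itself, give or take 2.8 kcal/mol. Narrowed to this class (147 counted steps) the median correction is +1.7 kcal/mol and four in five fall between +1.0 kcal/mol and +2.3 kcal/mol; this step lies inside that range. For a further step of the class: add 1.7 kcal/mol to its electronic reaction energy to obtain the one in free energy; margin 0.7 kcal/mol, as far as that range reaches from the median; it is the correction's spread that the margin measures: how accurate the reaction energy is at this level is another matter. Here the rule by the count of molecules leaves -18.4 kcal/mol as it stands, and the calculation gives -17.0 kcal/mol: a gap of 1.4 kcal/mol, inside that rule's margin of 2.8 kcal/mol. Worked with the class's median, -18.4 kcal/mol plus 1.7 kcal/mol comes to -16.7 kcal/mol, 0.3 kcal/mol from the computed -17.0 kcal/mol, inside the class's margin of 0.7 kcal/mol; the nearer estimate is the class's.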